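`c1c[c:8]2[c:7]([cH:9][cH:1]1)[CH2:6][C@H:3]2C1CC1>>c1c/[c:8](=[CH:3]\C2CC2)[c:7](=[CH2:6])[cH:9][cH:1]1`

`c1cc[c:7]2[c:8](c1)[C@H:3](c1ncco1)[CH2:6]2>>c1cc[c:7](=[CH2:6])/[c:8](=[CH:3]/c2ncco2)c1`

One class holds both reactions shown: taken from left to right as drawn, either one is an electrocyclic ring opening of a cyclobutene.

One group separates the two reactions: the cyclopropyl member carries a cyclopropyl group on C3, and the oxazol-2-yl member carries an oxazol-2-yl group on that same atom. On the left-hand side of each reaction stands a six-membered carbon ring fused to a four-membered ring. That four-membered ring is C3, C6, C7 and C8, with C3 and C6 as its two saturated carbons and C8-C7 as the fusion bond. On the right-hand side the four-membered ring is gone: C6-C3 breaks, and the six-membered ring now bears two exocyclic double bonds. C6-C7 rises to a double bond, with C6 as a methylene end. C8-C3 rises to a double bond. C8-C7 drops to a single bond. In the cyclopropyl member, whose drawing also labels C9 and C1, C7-C9 drops to a single bond and C1-C9 rises to a double bond. The changed group stands directly on C3 on each side, an atom whose bonds change: on the left-hand side C3 is a ring atom, on the right-hand side it is the outer end of the double bond to C8.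

The level B3LYP-D3(BJ)/def2-SVP and electronic energy are common to the four reaction energies; lower means further towards the negative; at 1.0 kcal/mol or less apart, two reaction energies are too close to call; in the solvent model no structure is relaxed again: reactants and products stand as optimised in the gas phase; one definition serves both members: right-hand side less left-hand side, taken between the reactant and the product, each at its lowest located minimum.

The reaction energies in the gas phase are 12.7 kcal/mol (the cyclopropyl member) and 6.9 kcal/mol (the oxazol-2-yl member): the oxazol-2-yl member is lower in reaction energy by 5.8 kcal/mol.

In a conductor-like polarizable continuum model of acetonitrile the reaction energy of the cyclopropyl member is 11.3 kcal/mol and that of the oxazol-2-yl member 7.4 kcal/mol, so that the oxazol-2-yl member lies 3.9 kcal/mol lower.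

The difference, the oxazol-2-yl member's reaction energy less the cyclopropyl member's, is itself a reaction energy: that of a formal exchange, the oxazol-2-yl member's reaction run forwards and the cyclopropyl member's run backwards.

Putting the conductor-like model of acetonitrile in place of the gas phase shifts the cyclopropyl member's reaction energy by -1.4 kcal/mol and the oxazol-2-yl member's by +0.5 kcal/mol; that takes the difference from -5.8 kcal/mol to -3.9 kcal/mol: a change of 1.9 kcal/mol.

Within the class (177 counted pairs from 120 reactions), signs aside, the median is 0.6 kcal/mol for a reaction energy's shift and 0.3 kcal/mol for a difference's change, and 0.7 kcal/mol bounds the change in eight pairs out of ten; a lower member can be named in the gas phase in 114 pairs: in the conductor-like model of acetonitrile the same member is lower in 107, the other in none, and the call is too close in 7; that count includes this pair.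

If the pair is a new one of this class, take the difference as it stands in the gas phase and use that value in the conductor-like model of acetonitrile: eight pairs out of ten stay within 0.7 kcal/mol; of the 114 ranked pairs the ranking survives in 107; one reaction energy alone shifts by 0.6 kcal/mol in the median, at least double the 0.3 kcal/mol of a difference; the 0.7 kcal/mol reflects how the differences scatter, not how accurate the continuum model is.

Held against that rule, this pair's difference changes by 1.9 kcal/mol, outside the rule's 0.7 kcal/mol; the ranking is the same both times: the oxazol-2-yl member lies lower in the gas phase and in the conductor-like model of acetonitrile.

How often such an estimate holds was counted on some computed cases of the class; for further cases it may hold less often.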